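Where between its two end structures does the saddle point of this step lie? The step as drawn is `COC(=O)C[C:6]#[N+:8][N-:3][C:2](C(F)(F)F)=[CH2:9]>>COC(=O)C[C:6]1=[N:8][N:3]=[C:2](C(F)(F)F)[CH2:9]1`. As drawn, from left to right, this step is a 1,5-electrocyclisation of an N-vinyl nitrile imine.

Start with the open chain. C6 carries a methylene link to the ester group and is triply bonded to N8, which bears the formal positive charge. N3 bears the formal negative charge and is joined to C2. C2 holds the trifluoromethyl group and a double bond to the methylene end, C9. The product has a five-membered ring. The one new bond is C6-C9. C2-C9 drops to a single bond, N3-C2 rises to a double bond, and C6-N8 goes from triple to double.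

Three questions are open. How long is C6-C9 at the saddle point, how do the other bonds of the ring stand there, and do the two carbons that meet change in charge? Charges are IAO charges and bond orders are Wiberg bond orders in the IAO basis, at B3LYP-D3(BJ)/def2-SVP. The optimised saddle point has C6-C9 measuring 2.39 Å at the transition state. The product structure has C6-C9 measuring 1.50 Å at the product end of the path. For the new bond, the calculation finds a C6-C9 bond order of 0.33 at the transition state. C6-C9 has made 26% of its change in bond order. Other ring bonds show an N3-C2 bond order of 1.32 and a C6-N8 bond order of 2.04. Elsewhere in the ring stand a C2-C9 bond order of 1.54 and an N3-N8 bond order of 1.36. On the charges, C6 goes with a charge of 0.00 e on C6 at the reactant end of the path and a charge of 0.07 e on C6 at the transition state. The other end, C9, has a charge of -0.33 e on C9 at the reactant end of the path and a charge of -0.35 e on C9 at the transition state. This is an early transition state, and the path has a single stage.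

How high is the climb to this point? The level is ωB97M-V/def2-TZVP//B3LYP-D3(BJ)/def2-SVP in the gas phase, the energies are given in electronic energy and a barrier is counted from the minimum at the reactant end of the path, unless something else is named. The computed climb is a 15.4 kcal/mol barrier in electronic energy above the minimum at the reactant end of the path at ωB97M-V/def2-TZVP//B3LYP-D3(BJ)/def2-SVP in the gas phase. And where does the step end? The closed ring lies at a reaction energy of -49.8 kcal/mol in electronic energy between the minima at the two ends of the path at ωB97M-V/def2-TZVP//B3LYP-D3(BJ)/def2-SVP in the gas phase.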